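The methyl member: `C=CC[N+:2](=[CH2:7])[O-:9].C[C:1]#[CH:6]>>C=CC[N:2]1[CH2:7][CH:6]=[C:1](C)[O:9]1`

The ethoxy member: `C=CC[N+:2](=[CH2:7])[O-:9].CCO[C:1]#[CH:6]>>C=CC[N:2]1[CH2:7][CH:6]=[C:1](OCC)[O:9]1`

Taken from left to right as drawn, the one reaction is a 1,3-dipolar cycloaddition of a nitrone to an alkyne and so is the other.

Common to both: the left-hand side holds one nitrone, with an allyl group on N2, a double bond from N2 to the methylene carbon C7, a positive formal charge on N2 and a negative one on O9. Beside it stands a terminal alkyne, whose C6 carries a hydrogen and whose C1 carries the varied group. The right-hand side of each is a single molecule, with a ring of five atoms running N2, C7, C6, C1, O9 and back to N2, and no formal charges. Two bonds form: C7-C6 and O9-C1. No link between two atoms is gone. C7-N2 drops to a single bond. C6-C1 is triple on the left-hand side and double on the right-hand side.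

Now the one change: the methyl member has a methyl group on C1, the ethoxy member an ethoxy group, bonded to C1 through its oxygen. On the left-hand side, that group stands on the alkyne carbon C1. On the right-hand side, it stands on the ring carbon C1, between O9 and C6. C1 is an atom whose bonds change, and the group sits right on it, on both sides.

The same structures, those optimised at B3LYP-D3(BJ)/def2-SVP, are used at both levels; one definition serves both members: right-hand side less left-hand side, taken between the separate, relaxed molecules of the two sides; gas phase and electronic energy are common to the four reaction energies; reaction energies are ranked with their signs, the more negative being the lower, and not ranked at 1.0 kcal/mol or less apart.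

At M06-2X/def2-TZVP the methyl member shows a reaction energy of -50.3 kcal/mol, the ethoxy member one of -57.9 kcal/mol; the difference comes to 7.6 kcal/mol, and the lower value belongs to the ethoxy member.

The reaction energies at ωB97M-V/def2-TZVP are -52.6 kcal/mol (the methyl member) and -60.8 kcal/mol (the ethoxy member); the two differ by 8.2 kcal/mol, with the ethoxy member the lower.

Subtracting the methyl member's reaction energy from the ethoxy member's gives the energy of a formal exchange: the ethoxy member's reaction forwards, the methyl member's backwards.

The shifts from M06-2X/def2-TZVP to ωB97M-V/def2-TZVP are -2.3 kcal/mol (the methyl member) and -2.9 kcal/mol (the ethoxy member); the difference reads -7.6 kcal/mol at M06-2X/def2-TZVP and -8.2 kcal/mol at ωB97M-V/def2-TZVP and so changes by 0.6 kcal/mol.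

For this class the count runs over 293 pairs, which draw on 297 reactions: 0.3 kcal/mol is the median size of a difference's change, 2.7 kcal/mol that of a reaction energy's shift; in eight pairs out of ten the change is 0.6 kcal/mol or less; for the 196 pairs that can be ranked at M06-2X/def2-TZVP, the ranking at ωB97M-V/def2-TZVP is the same in 183, reversed in none and too close to call in 13; this pair was itself counted.

Given a further pair from this class, carry the difference at M06-2X/def2-TZVP over unchanged; eight times out of ten the difference at ωB97M-V/def2-TZVP lies within 0.6 kcal/mol of that; the ranking is kept in 183 of 196 ranked pairs; for a single reaction energy the median shift is 2.7 kcal/mol, two times the difference's 0.3 kcal/mol or more; what is measured is the change of level, not the error of either level.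

This pair's own difference changes by 0.6 kcal/mol between the two settings, within the rule's 0.6 kcal/mol; at M06-2X/def2-TZVP as at ωB97M-V/def2-TZVP, the lower reaction energy belongs to the ethoxy member.

How often such an estimate holds was counted on some computed cases of the class; for further cases it may hold less often.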